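The forecaster reasoned from the drawn step `[cH:4]1[cH:11][n:5][n:1][cH:8][n:2]1.C[CH:3]=[CH2:7]>>C[C@@H:3]1[C@H:11]2[CH:4]=[N:2][C@H:8]([N:1]=[N:5]2)[CH2:7]1` that the ring would serve as an electron-poor four-atom component through C11, C4, N2 and C8, and that the double bond between C3 and C7 would supply the other two atoms. The step drawn here, read from left to right, is a Diels-Alder reaction of an azine with an alkene. Partner A is `[cH:4]1[cH:11][n:5][n:1][cH:8][n:2]1`, which bears N1, N2, C4, N5, C8 and C11, and partner B is `[CH2:7]=[CH:3]C`, which bears C3 and C7.

Partner A is a six-membered ring with three nitrogen atoms. Within it, N1 and N5 are neighbours, C8 stands between N1 and N2, and C11 stands between N5 and C4. Partner B carries its methyl group on C3, and C7 is the terminal carbon. Two bonds form, C11-C3 and C8-C7, and the drawn product has C11 and C8 at its bridgeheads. The bridges between them are C3-C7, now a single bond, the C4-N2 double bond and the N5-N1 double bond.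

The forecaster reasoned that the methyl group on C3 would bias electron density toward C7. It reasoned that C7 should then be the more nucleophilic end of the alkene. The forecaster argued that C8 should be the most electron-deficient ring carbon with its two nitrogen neighbours, and that C11 should be less electrophilic with one nitrogen and one carbon beside it. The forecaster concluded that C7 should pair naturally with C8 and that C8-C7 should be well developed at the transition state. C11-C3 was expected to be clearly longer because it would join the substituted alkene carbon to the less electrophilic ring carbon. The forecaster argued that the barrier should be set by an unactivated alkene and by the cost of disturbing the delocalised ring. The forecaster concluded that the transition state should be central and neither clearly early nor late.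

The calculation locates a saddle point with a single imaginary frequency of 494i cm-1. Along the path the bonds change in one stage. The optimised structure has a C8-C7 distance of 2.08 Å at the transition state, and the forecast of 2.12 Å for C8-C7 was 0.04 Å too long, which counts as a hit. The other new bond appears as a C11-C3 distance of 2.20 Å; the forecast of 2.45 Å for C11-C3 was 0.25 Å too long. The finished bonds stand at a C11-C3 distance of 1.57 Å at the product end of the path and a C8-C7 distance of 1.55 Å.

How far the bonding has moved at the saddle point is a separate question, and the charges are IAO charges and the bond orders are of Wiberg's kind, in the IAO basis, at B3LYP-D3(BJ)/def2-SVP. The two new bonds appear as C11-C3 with a bond order of 0.36 at the transition state and C8-C7 with a bond order of 0.42. C11-C3 has covered 39% of the way to its product bond order, and C8-C7 has covered 44% of the way to its product bond order. The alkene bond of partner B stands as C3-C7 with a bond order of 1.47, while the ring of partner A has N5-N1 with a bond order of 1.63 and C4-N2 with a bond order of 1.62. The calculation also assigns a synchronicity of 0.93 at the transition state. The two forming bonds have made 41% of their change in bond order on average at the transition state. On the position of the saddle point along the path, the blind forecast that the transition state would be central holds: this is a central transition state.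

Turning to the frontier orbitals, the gap from the HOMO of partner A to the LUMO of partner B at B3LYP-D3(BJ)/def2-SVP, 7.1 eV, is larger than the gap from the HOMO of partner B to the LUMO of partner A at B3LYP-D3(BJ)/def2-SVP, 4.7 eV. The electron flow at the saddle point runs between the partners: partner B has given up 0.12 e of charge at the transition state, and partner A has taken up 0.12 e of charge at the transition state.

Energies come next: energies are given in electronic energy at ωB97M-V/def2-TZVP//B3LYP-D3(BJ)/def2-SVP in the gas phase, unless something else is named, and a barrier is counted from the complex of the two partners. The cost of reshaping the partners enters here, where the electronic distortion energy of partner A at B3LYP-D3(BJ)/def2-SVP in the gas phase, 23.3 kcal/mol, is larger than that of partner B, 11.3 kcal/mol. The 23.3 kcal/mol of electronic energy to distort partner A, the 11.3 kcal/mol of electronic energy to distort partner B and the electronic interaction energy of -18.7 kcal/mol between them add up to the barrier of 15.9 kcal/mol in electronic energy above the separated molecules at B3LYP-D3(BJ)/def2-SVP in the gas phase. Across the whole step the calculation reaches a -15.6 kcal/mol reaction energy in electronic energy between the minima at the two ends of the path at ωB97M-V/def2-TZVP//B3LYP-D3(BJ)/def2-SVP in the gas phase. The climb itself comes out as a barrier of 23.2 kcal/mol in electronic energy above the complex of the two partners at ωB97M-V/def2-TZVP//B3LYP-D3(BJ)/def2-SVP in the gas phase; the blind forecast of 27.0 kcal/mol for the barrier in electronic energy above the complex of the two partners at ωB97M-V/def2-TZVP//B3LYP-D3(BJ)/def2-SVP in the gas phase was 3.8 kcal/mol too high.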